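`CC(C)/[CH:2]=[S+:1]/[O-:7].O=[N+]([O-])c1cccc([C:6]#[CH:5])c1`

An isopropyl group stands on C2, the carbon of the sulfine, and S1 carries O7 as its formally negative oxygen. The alkyne has a terminal carbon, C5, which bears hydrogen, and an internal carbon, C6, which bears a benzene ring with a nitro group in the meta position. The reaction as drawn is `CC(C)/[CH:2]=[S+:1]/[O-:7].O=[N+]([O-])c1cccc([C:6]#[CH:5])c1>>CC(C)[C@H:2]1[S:1][O:7][C:6](c2cccc([N+](=O)[O-])c2)=[CH:5]1`. As drawn, from left to right, this step is a 1,3-dipolar cycloaddition of a sulfine (a thiocarbonyl oxide) to an alkyne.

The drawing demands two new bonds, C2-C5 and O7-C6, which close a ring of five atoms: S1, C2, C5, C6 and O7. C2-S1 drops to a single bond, and the triple bond C5-C6 becomes a ring double bond. From these structures one would expect the isopropyl group on C2 to raise the barrier slightly. The forecaster reasoned that the meta nitro group would lower the energy of the alkyne's empty orbital, and that this would help the dipole engage the alkyne. The forecaster argued that a less flexible alkyne would need a bit more distortion than an alkene. The forecaster reasoned that trading the triple bond and the carbon-sulfur double bond for two single bonds and a conjugated ring double bond would run downhill, and that the weak sulfur-oxygen single bond and the relatively stable sulfine would temper this.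

How high is the barrier, then? Barriers are counted from the separated molecules; unless something else is named they are given in electronic energy, in the gas phase, at ωB97M-V/def2-TZVP//B3LYP-D3(BJ)/def2-SVP. The calculation gives a barrier of 20.3 kcal/mol in electronic energy above the separated molecules at ωB97M-V/def2-TZVP//B3LYP-D3(BJ)/def2-SVP in the gas phase. The blind forecast of 19.0 kcal/mol for the barrier in electronic energy above the separated molecules at ωB97M-V/def2-TZVP//B3LYP-D3(BJ)/def2-SVP in the gas phase lies 1.3 kcal/mol under the calculated value and counts as a hit.

The two partners also form a complex at the reactant end of the path, and that starting point yields a barrier of 27.0 kcal/mol in electronic energy above the complex of the two partners at ωB97M-V/def2-TZVP//B3LYP-D3(BJ)/def2-SVP in the gas phase. Counted from the complex of the two partners the barrier in electronic energy at B3LYP-D3(BJ)/def2-SVP in the gas phase is 10.8 kcal/mol higher than counted from the separated molecules. Keep basis-set superposition in mind: with a double-zeta basis, partners that sit close use each other's basis functions, so the complex and the saddle point both come out a few kcal/mol too low relative to the separated molecules.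

The next question is what the same geometries give at other levels. Level by level, on the geometries optimised at B3LYP-D3(BJ)/def2-SVP, the saddle point's and those of the minima on both sides, the barrier in electronic energy above the separated molecules in the gas phase comes to 9.1 kcal/mol at B3LYP-D3(BJ)/def2-SVP, 14.0 kcal/mol at M06-2X/6-31G(d), 14.8 kcal/mol at ωB97X-D/def2-SVP and 20.3 kcal/mol at ωB97M-V/def2-TZVP. Going from B3LYP-D3(BJ)/def2-SVP to M06-2X/6-31G(d)//B3LYP-D3(BJ)/def2-SVP, in electronic energy in the gas phase, raises the barrier, counted from the separated molecules, by 4.9 kcal/mol. Likewise, going from B3LYP-D3(BJ)/def2-SVP to ωB97X-D/def2-SVP//B3LYP-D3(BJ)/def2-SVP, in electronic energy in the gas phase, raises the barrier, counted from the separated molecules, by 5.8 kcal/mol.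

Beyond the saddle point lies the ring. The calculation finds a -54.9 kcal/mol reaction energy in electronic energy between the separate, relaxed molecules of the two sides at ωB97M-V/def2-TZVP//B3LYP-D3(BJ)/def2-SVP in the gas phase. The blind forecast of -38.0 kcal/mol for the reaction energy in electronic energy between the separate, relaxed molecules of the two sides at ωB97M-V/def2-TZVP//B3LYP-D3(BJ)/def2-SVP in the gas phase lies 16.9 kcal/mol over the calculated value. The path shows a -48.2 kcal/mol reaction energy in electronic energy between the minima at the two ends of the path at ωB97M-V/def2-TZVP//B3LYP-D3(BJ)/def2-SVP in the gas phase. The same path carries a -57.3 kcal/mol reaction energy in electronic energy between the minima at the two ends of the path at B3LYP-D3(BJ)/def2-SVP in the gas phase.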